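Look at the labels in `C/[N:7]=[N+:4](\C)[N-:1]c1ccccc1Cl.[CH:5]#[CH:6]>>C[N:7]1[N:4](C)[N:1](c2ccccc2Cl)[CH:6]=[CH:5]1`: which bonds have to be made, and which have to be broken?

The step drawn here, read from left to right, is a 1,3-dipolar cycloaddition of an azimine to an alkyne.

Start with the left-hand partner, `C/[N:7]=[N+:4](\C)[N-:1]c1ccccc1Cl`. What is it? A chain of three nitrogen atoms, N7, N4 and N1, with N4 in the middle. N7 carries a methyl group and is joined to N4 by a double bond. N4 carries the second methyl group and the formal positive charge. N1 carries the formal negative charge, is joined to N4 by a single bond and bears an aryl ring: a benzene ring with a chlorine atom on the carbon next to the one bonded to N1. So you have two different ends on this chain, a methyl group on N7 and the chlorophenyl ring on N1.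

The other partner is `[CH:5]#[CH:6]`, with C5 and C6 joined by a triple bond and one hydrogen on each carbon. It carries nothing else.

Which atoms meet? N7 meets C5, and N1 meets C6. So N7-C5 forms at one end of the chain, and N1-C6 forms at the other. Does any bond break outright? As drawn, none does: every pair of atoms joined in the reactants stays joined. N7-N4 drops to a single bond. C5-C6 goes from a triple bond to a double bond.

And what do you have at the end? The formal charges on N4 and N1 are gone in `C[N:7]1[CH:5]=[CH:6][N:1](c2ccccc2Cl)[N:4]1C`, and what is new is a five-membered ring of N7, N4, N1, C6 and C5, closed by the two new bonds.

Both barriers count from the separated molecules, at B3LYP-D3(BJ)/def2-SVP, with geometries and harmonic frequencies of that level, as ideal gases at 298.15 K and 1 atm each; in this class two molecules meet at the saddle point. Added here are the changes in zero-point energy and thermal enthalpy and the entropy term, which is minus the temperature times the change in entropy. A correction of +11.5 kcal/mol leads from 17.6 kcal/mol in electronic energy to 29.1 kcal/mol in free energy. The entropy term alone comes to +11.5 kcal/mol: at the saddle point two molecules move as one unit, and free motion has turned into vibration. 338 reactions counted for the class: a median correction of +13.7 kcal/mol, four in five between +12.1 kcal/mol and +14.7 kcal/mol; here it lies under that range. Adding 13.7 kcal/mol to the electronic barrier of each of these reactions gave the one in free energy to within 1.6 kcal/mol in at least four cases in five: the margin to keep. Here: 31.3 kcal/mol by the sum, 29.1 kcal/mol by the calculation: 2.2 kcal/mol apart, outside the margin.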